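A ring of five atoms carries the bond changes in `C1CC[CH:6]=[N+:2]([O-:5])C1.C/[CH:8]=[CH:4]\OC(F)(F)F>>C[C@@H:8]1[O:5][N:2]2CCCC[C@@H:6]2[C@@H:4]1OC(F)(F)F`: C6, N2 and O5 in one partner, C4 and C8 in the other. As drawn, from left to right, this step is a 1,3-dipolar cycloaddition of a nitrone to an alkene.

N2 and C6 belong to a six-membered ring. N2 bears the positive charge, and O5, joined to it, bears the negative one. In the other partner, C4 and C8 share the double bond; C4 carries the trifluoromethoxy group and C8 the methyl group. Two bonds form, C6-C4 and O5-C8, while C6-N2 and C4-C8 each drop to a single bond. The transition state is endo, with methyl as the reference group.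

How high is the barrier on the way to this ring? One saddle point can yield several numbers, so a convention comes first. The setting, unless another is named: electronic energy, ωB97M-V/def2-TZVP//B3LYP-D3(BJ)/def2-SVP, the gas phase, with a barrier measured from the separated molecules. For this saddle point the calculation gives a 12.8 kcal/mol barrier at ωB97M-V/def2-TZVP//B3LYP-D3(BJ)/def2-SVP in the gas phase, in electronic energy, above the separated molecules.

Where does the count begin? The two partners can also meet in a complex ahead of the saddle point, and that minimum is a starting point of its own. The computed climb from there is a 19.9 kcal/mol barrier at ωB97M-V/def2-TZVP//B3LYP-D3(BJ)/def2-SVP in the gas phase, in electronic energy, above the complex of the two partners. How far apart do the two zeros lie? Counted from the complex of the two partners the barrier in electronic energy at B3LYP-D3(BJ)/def2-SVP in the gas phase is 10.4 kcal/mol higher than counted from the separated molecules. One caution: in a basis of this size each partner borrows the other's basis functions once the two are close, which lowers the complex and the transition state by a few kcal/mol against the separated molecules (basis-set superposition).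

What becomes of the number when the geometries stay and the method changes? Five levels can be set side by side. The barrier in electronic energy above the separated molecules in the gas phase, always with the saddle point and the minima on both sides as optimised at B3LYP-D3(BJ)/def2-SVP, comes to 6.9 kcal/mol at B3LYP-D3(BJ)/def2-SVP, 7.2 kcal/mol at B3LYP-D3(BJ)/6-31G(d), 6.0 kcal/mol at PBE0-D3(BJ)/def2-SVP, 8.8 kcal/mol at ωB97X-D/def2-SVP and 12.8 kcal/mol at ωB97M-V/def2-TZVP.

How does each level stand against the one that produced the geometries? Keeping the functional and changing the basis is one comparison: with B3LYP-D3(BJ)/def2-SVP as the reference, B3LYP-D3(BJ)/6-31G(d)//B3LYP-D3(BJ)/def2-SVP moves the barrier, counted from the separated molecules, by no more than 0.3 kcal/mol, in electronic energy in the gas phase: the two values count as about the same. Next comes a change of functional in the same basis: with B3LYP-D3(BJ)/def2-SVP as the reference, PBE0-D3(BJ)/def2-SVP//B3LYP-D3(BJ)/def2-SVP moves the barrier, counted from the separated molecules, by no more than 0.9 kcal/mol, in electronic energy in the gas phase: the two values count as about the same. A third functional in that basis completes the comparison: with B3LYP-D3(BJ)/def2-SVP as the reference, ωB97X-D/def2-SVP//B3LYP-D3(BJ)/def2-SVP gives a barrier, counted from the separated molecules, that is 1.9 kcal/mol higher, in electronic energy in the gas phase.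

Does a surrounding medium move the barrier? Two continuum models of each of two solvents stand beside the gas phase. For one solvent, at B3LYP-D3(BJ)/def2-SVP, in electronic energy, a conductor-like polarizable continuum model of toluene in place of the gas phase raises the barrier, counted from the separated molecules, by 2.4 kcal/mol, and at B3LYP-D3(BJ)/def2-SVP, in electronic energy, the SMD (solvation model based on density) continuum model of toluene in place of the gas phase raises the barrier, counted from the separated molecules, by 2.6 kcal/mol. For the other, at B3LYP-D3(BJ)/def2-SVP, in electronic energy, a conductor-like polarizable continuum model of acetonitrile in place of the gas phase raises the barrier, counted from the separated molecules, by 4.5 kcal/mol, and at B3LYP-D3(BJ)/def2-SVP, in electronic energy, the SMD (solvation model based on density) continuum model of acetonitrile in place of the gas phase raises the barrier, counted from the separated molecules, by 3.8 kcal/mol.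

Where does the step lead? The path ends at `C[C@@H]1ON2CCCC[C@@H]2[C@@H]1OC(F)(F)F`, with both new bonds in place. The step has a reaction energy of -25.1 kcal/mol at ωB97M-V/def2-TZVP//B3LYP-D3(BJ)/def2-SVP in the gas phase, in electronic energy, between the minima at the two ends of the path. The same path shows a reaction energy of -17.8 kcal/mol at B3LYP-D3(BJ)/def2-SVP in the gas phase, in electronic energy, between the minima at the two ends of the path.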